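`C[n:9]1[n:3][n:7][c:8](-c2ccc(-c3cccc(F)c3)cc2)[n:1]1`

Start with what sits at the reacting atoms: a methyl group on N9, an aryl group on C8, while N1, N3 and N7 carry nothing beyond their ring bonds. The step as drawn is `C[n:9]1[n:3][n:7][c:8](-c2ccc(-c3cccc(F)c3)cc2)[n:1]1>>C[N-:9][N+:1]#[C:8]c1ccc(-c2cccc(F)c2)cc1.[N:3]#[N:7]`. The step drawn here, read from left to right, is a loss of dinitrogen from a 2,5-disubstituted tetrazole to a nitrile imine.

The reactant is one molecule built around a five-membered ring of four nitrogens and one carbon. Going round that ring, N9 is bonded to N3, N3 to N7, N7 to C8, C8 to N1, and N1 back to N9. N9 stands between N3 and N1, and C8 stands between N7 and N1. That makes N1 the ring atom with both substituted atoms as neighbours, and N3 and N7 the adjacent pair on the far side of the ring. The reactant carries no formal charges.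

The aryl group on C8 is a benzene ring joined to C8 at one carbon and, at the para position, to a second benzene ring. That second ring has a fluorine at a meta position to the link between the two rings. Both benzene rings stand unaltered on the two sides of the arrow, and the methyl group stands unaltered on N9.

Two ring bonds break: C8-N7 and N9-N3. The ring opens at those two places, and N3 and N7 leave as one small molecule, dinitrogen, with N3-N7 drawn as a triple bond. The other product is an open chain of C8, N1 and N9. In it C8-N1 is drawn as a triple bond, C8 keeps its aryl group, N1 bears a formal positive charge, and N9 bears the methyl group and a formal negative charge.

In this class one molecule passes through the saddle point; level, geometries and harmonic frequencies: B3LYP-D3(BJ)/def2-SVP; an ideal gas, 298.15 K, 1 atm; barriers count from the reactant at its lowest located minimum. A Gibbs free energy of activation adds to the electronic barrier the changes in zero-point energy, thermal enthalpy and, times minus the temperature, entropy. A correction of -4.8 kcal/mol leads from 44.0 kcal/mol in electronic energy to 39.2 kcal/mol in free energy. One molecule keeps its translation and nearly all its rotation: the entropy term alone comes to -1.7 kcal/mol. In the 197 reactions counted for this class the median correction is -4.7 kcal/mol, four in five from -5.0 kcal/mol to -4.1 kcal/mol; here it lies inside that range. What to try on a further reaction of the class: take off 4.7 kcal/mol, allow a margin of 0.6 kcal/mol; at least four cases in five stayed inside that. What the median correction gives here, 39.3 kcal/mol, misses the computed 39.2 kcal/mol by 0.1 kcal/mol: inside the margin.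

How often such an estimate holds was counted on some computed cases of the class; for further cases it may hold less often.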